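The bonds to make and break can be read from `C[C:5](C)([S@+:6](c1ccc(Br)cc1)[CH2-:1])[CH3:8]>>Brc1ccc([S:6][CH3:1])cc1.C[C:5](C)=[CH2:8]`: H8-C1 forms, while H8-C8 and C5-S6 break. As drawn, from left to right, this step is an alpha',beta elimination of a free sulfonium ylide over five centres, the ylide carbon taking the beta hydrogen, giving an alkene and a sulfide. The starting material is one molecule, a sulfonium ylide. S6 carries the formal positive charge and is drawn as a stereocentre. It bears three carbons: the ylide carbon C1, C5 of a tert-butyl group, and a benzene ring with a bromine para to the sulfur. C1 is a methylene carbon with the formal negative charge, and S6 is its one bonded neighbour apart from its two hydrogens. C5 is quaternary: besides S6 it bears two methyl groups and C8, the carbon of the third methyl group. H8 is one of the three hydrogens on C8. C1 and C8 have no bond to each other, and the connection between them in the drawing runs through S6 and C5. Two molecules come out. One is a neutral sulfide in which C1 has become a methyl carbon bearing the former H8. The other is isobutene: C8-C5 rises to a double bond, and C8 is now a methylene end. B3LYP-D3(BJ)/def2-SVP for energies, geometries and harmonic frequencies alike, an ideal gas at 298.15 K and 1 atm; in this class one molecule passes through the saddle point, and barriers count from the reactant at its lowest located minimum. A free energy of activation holds more than the electronic barrier: the changes in zero-point energy and thermal enthalpy, and the entropy change times minus the temperature. This step's barrier goes from 9.4 kcal/mol in electronic energy to 7.4 kcal/mol in free energy: by -2.0 kcal/mol. -1.9 kcal/mol is the median correction over 62 of the class's steps, and -2.4 kcal/mol to -1.3 kcal/mol holds four in five of them; the step told here lies inside that range. On a further step of the class take 1.9 kcal/mol off the electronic barrier and keep a margin of 0.6 kcal/mol: that held in at least four of five counted steps. The rule's answer for this step is 7.5 kcal/mol, the calculated barrier 7.4 kcal/mol; they part by 0.1 kcal/mol: inside the margin. With the geometries unchanged, a better level, ωB97M-V/def2-TZVP, gives this step an electronic barrier of 19.1 kcal/mol.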